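The question is how high the barrier of the step below lies, how long the breaking and forming bonds are at the transition state, and where on the path that transition state stands. The forecaster could see the structures, the bonds that change, the level and the medium; it could see no number of the calculation. The step as drawn is `CS[C:8](=[S:1])[O:4][CH2:3][CH2:9]c1cccc(F)c1>>CS[C:8]([SH:1])=[O:4].Fc1cccc([CH:9]=[CH2:3])c1`. The step drawn here, read from left to right, is a Chugaev elimination.

On the left, C8 carries the methylthio group, the doubly bonded sulfur S1 and the singly bonded oxygen O4. O4 is joined to the methylene carbon C3, C3 is joined to C9, and C9 bears H9 and the meta-fluorophenyl ring. On the right stand two molecules. In one, C8 has a double bond to O4 and a single bond to S1, and the former H9 sits on S1. In the other, C9 and C3 share a double bond and the fluorinated ring stays on C9. H9-S1 forms, while H9-C9 and C3-O4 break. C8-S1 drops to a single bond, and O4-C8 rises to a double bond. At the transition state the reacting atoms form a ring of six atoms: S1, C8, O4, C3, C9 and H9.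

From these structures the forecaster reasoned that S1 would reach over to H9 while C3-O4 broke in one event. The forecaster judged the thiocarbonyl sulfur a good acceptor for the hydrogen. The forecaster expected H9 to transfer more easily because it stands on a benzylic carbon. The ring on C9 should also conjugate with the forming double bond and ease the transition state. The forecaster argued that a carbon-oxygen bond and a carbon-hydrogen bond must break with only partial compensation from the new bonds. It concluded that this cost should outweigh the easing, and it named a figure for the barrier. The forecaster expected C3-O4 to be stretched well past its normal length. It expected H9 to stand roughly midway between C9 and S1, and it guessed a distance for H9-S1. The forecaster reasoned that the cleavage and the hydrogen transfer would be about equally advanced, so the transition state should be central.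

Now to the calculation, beginning with the geometry. The optimised transition state has a single imaginary frequency of 786i cm-1, and along the path the bonds change in one stage. Of the stretching of the three forming and breaking bonds in the imaginary mode, H9-C9 makes up 48%, and of the stretching of the three forming and breaking bonds in the imaginary mode, H9-S1 makes up 47%. For the remaining bond, of the stretching of the three forming and breaking bonds in the imaginary mode, C3-O4 makes up 5%.

The distances come next, beginning with the bond to oxygen. This bond starts with C3-O4 measuring 1.44 Å at the reactant end of the path. The optimised structure then has C3-O4 measuring 2.02 Å at the transition state. The forecast of 2.05 Å for C3-O4 was 0.03 Å too long, which counts as a hit.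

On the sulfur side the structure has H9-S1 measuring 1.73 Å. The forecast of 1.75 Å for H9-S1 was 0.02 Å too long, which counts as a hit. This distance ends with H9-S1 measuring 1.35 Å at the product end of the path. The bond that H9 leaves pairs H9-C9 measuring 1.10 Å at the reactant end of the path with H9-C9 measuring 1.29 Å at the transition state.

How far has each bond come? For this question, the charges are IAO charges and the bond orders are of Wiberg's kind, in the IAO basis, at B3LYP-D3(BJ)/def2-SVP. The transition state carries H9-S1 with a bond order of 0.38 at the transition state, H9-C9 with a bond order of 0.51 and C3-O4 with a bond order of 0.35. Elsewhere in the ring stand C9-C3 with a bond order of 1.34, O4-C8 with a bond order of 1.51 and C8-S1 with a bond order of 1.28. The bond order of C3-O4 at the transition state, 0.35, is smaller than that of H9-C9, 0.51. In terms of progress, H9-S1 has made 40% of its change in bond order at the transition state. For the bond that H9 leaves, H9-C9 has made 46% of its change in bond order. The bond to oxygen has its own figure: C3-O4 has made 62% of its change in bond order. C3-O4 is further along than H9-C9 at the transition state. Across the set the calculation reports a synchronicity of 0.87 at the transition state. The three forming and breaking bonds have made 49% of their change in bond order on average at the transition state. Concerning the place of this structure on the path, the blind forecast that the transition state would be central holds: the transition state is central.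

The charges on the atoms of the ring can be read in pairs. O4 goes from -0.29 e on O4 at the reactant end of the path to -0.40 e on O4 at the transition state. S1 goes from -0.20 e on S1 at the reactant end of the path to -0.17 e on S1 at the transition state, and the migrating hydrogen goes from 0.15 e on H9 at the reactant end of the path to 0.17 e on H9 at the transition state.

Energy is the remaining question, and its terms must be fixed now. What follows is electronic energy at ωB97M-V/def2-TZVP on geometries from B3LYP-D3(BJ)/def2-SVP in the gas phase wherever nothing else is named, with each barrier counted from the minimum at the reactant end of the path. For the step as a whole the calculation gives a reaction energy of 8.2 kcal/mol in electronic energy between the minima at the two ends of the path at ωB97M-V/def2-TZVP//B3LYP-D3(BJ)/def2-SVP in the gas phase. The climb itself comes out as a barrier of 44.1 kcal/mol in electronic energy above the minimum at the reactant end of the path at ωB97M-V/def2-TZVP//B3LYP-D3(BJ)/def2-SVP in the gas phase. The blind forecast of 32.0 kcal/mol for the barrier in electronic energy above the minimum at the reactant end of the path at ωB97M-V/def2-TZVP//B3LYP-D3(BJ)/def2-SVP in the gas phase was 12.1 kcal/mol too low.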